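Begin with the drawing: `C1C[N+:8]([O-:1])=[CH:5]C1.C/[N:6]=[CH:4]/CC(F)(F)F>>C[N:6]1[O:1][N:8]2CCC[C@H:5]2[C@@H:4]1CC(F)(F)F`. On the left, the ring molecule carries O1 on N8, with a positive formal charge on N8 and a negative one on O1. N8 also bears a ring methylene and is double-bonded to C5, and C5 bears one hydrogen and another ring methylene. In the open-chain molecule, N6 carries a methyl group and is double-bonded to C4. C4 bears one hydrogen and a methylene group that holds the trifluoromethyl group. As drawn, from left to right, this step is a 1,3-dipolar cycloaddition of a nitrone to an imine. This way round is one of two ways in which these two partners could add; calculation alone does not settle which way such partners take in an experiment.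

What must change between the two sides? Two bonds form, C5-C4 and O1-N6. In the same step, C5-N8 drops to a single bond, and C4-N6 drops to a single bond. What does the drawing leave open? It gives no height for the barrier, and it says nothing of how that height depends on the level of theory.

A sceptic asks next where the structures come from. The saddle point and the minima on both sides were optimised at B3LYP-D3(BJ)/def2-SVP, and every other level here is a single point on those geometries. At the saddle point the reacting atoms form a ring of five atoms, and the arrangement is endo, with the methyl group on N6 pointing to the side of N8.

How high is the barrier, then? Unless something else is named, barriers are counted from the separated molecules and given in electronic energy, in the gas phase, at B3LYP-D3(BJ)/def2-SVP. The calculation finds a 19.5 kcal/mol barrier above the separated molecules, in electronic energy at B3LYP-D3(BJ)/def2-SVP in the gas phase.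

What do the same structures give at other levels? The first single point brings a 25.7 kcal/mol barrier above the separated molecules, in electronic energy at M06-2X/6-311+G(d,p)//B3LYP-D3(BJ)/def2-SVP in the gas phase. A second single point yields a 24.6 kcal/mol barrier above the separated molecules, in electronic energy at ωB97X-D/6-311+G(d,p)//B3LYP-D3(BJ)/def2-SVP in the gas phase. A third, which keeps the method of the second and takes the basis set of the geometry's own level, comes out at a 20.7 kcal/mol barrier above the separated molecules, in electronic energy at ωB97X-D/def2-SVP//B3LYP-D3(BJ)/def2-SVP in the gas phase.

Now the other end of the path. What separates the two sides in energy, and does the sign stay the same from level to level? The geometry's own level gives a reaction energy of 4.5 kcal/mol between the separate, relaxed molecules of the two sides, in electronic energy at B3LYP-D3(BJ)/def2-SVP in the gas phase. The first single point brings a reaction energy of 1.4 kcal/mol between the separate, relaxed molecules of the two sides, in electronic energy at M06-2X/6-311+G(d,p)//B3LYP-D3(BJ)/def2-SVP in the gas phase. The second yields a reaction energy of 4.1 kcal/mol between the separate, relaxed molecules of the two sides, in electronic energy at ωB97X-D/6-311+G(d,p)//B3LYP-D3(BJ)/def2-SVP in the gas phase, and the third yields a reaction energy of -1.3 kcal/mol between the separate, relaxed molecules of the two sides, in electronic energy at ωB97X-D/def2-SVP//B3LYP-D3(BJ)/def2-SVP in the gas phase.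

One question remains for the barrier: how far does each single point stand from the geometry's own level? Take the levels in the same order. With B3LYP-D3(BJ)/def2-SVP as the reference, M06-2X/6-311+G(d,p)//B3LYP-D3(BJ)/def2-SVP gives a barrier, counted from the separated molecules, that is 6.2 kcal/mol higher, in electronic energy in the gas phase. For the second single point, with B3LYP-D3(BJ)/def2-SVP as the reference, ωB97X-D/6-311+G(d,p)//B3LYP-D3(BJ)/def2-SVP gives a barrier, counted from the separated molecules, that is 5.1 kcal/mol higher, in electronic energy in the gas phase. For the third, with B3LYP-D3(BJ)/def2-SVP as the reference, ωB97X-D/def2-SVP//B3LYP-D3(BJ)/def2-SVP gives a barrier, counted from the separated molecules, that is 1.2 kcal/mol higher, in electronic energy in the gas phase.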